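Student: Which bonds have to go in `N#C[C@:9]12[CH:4]=[CH:6][C@H:8]([CH2:11][CH2:5]1)[C:2](C(F)(F)F)=[C:3]2[N+](=O)[O-]>>N#C[c:9]1[cH:4][cH:6][cH:8][c:2](C(F)(F)F)[c:3]1[N+](=O)[O-].[CH2:11]=[CH2:5]`, and what stands on each side of the step once they have gone?

Tutor: C9-C5 and C8-C11 are the two bonds that break, and no bond forms between atoms that were unbonded on the left. The step drawn here, read from left to right, is a retro-Diels-Alder loss of an alkene from a bicyclooctadiene to an arene.

On the left stands one bicyclic molecule with C9 and C8 as its bridgeheads. Three bridges of two carbon atoms each run between them: C4 and C6, joined by a double bond; C3 and C2, joined by a double bond; and C5 and C11, joined by a single bond. The broken bonds are the two links of that last bridge to the bridgeheads, and the bridge leaves as a molecule of its own.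

On the right stand two molecules. One is ethene, built from C11 and C5, and C11-C5 rises to a double bond. The other is the arene, whose ring has six carbon atoms. In it C9-C4, C9-C3, C6-C8 and C8-C2 gain double-bond character, while C4-C6 and C2-C3, drawn double on the left, become bonds of the ring.

At the bridgeheads, C9 carries the cyano group and C8 a hydrogen. C3 carries the nitro group and C2 the trifluoromethyl group. Both C9 and C8 are drawn as stereocentres on the left; neither is one on the right.

Energies, geometries and harmonic frequencies alike come from B3LYP-D3(BJ)/def2-SVP, gas phase; each reaction energy is the difference between the separate, relaxed molecules of the two sides: what the product side has, less what the reactant side has; the class is one in which one molecule becomes two; 298.15 K, every species an ideal gas at 1 atm. This step has an electronic reaction energy of 0.1 kcal/mol; in free energy it stands at -15.9 kcal/mol: a correction of -16.0 kcal/mol. By itself the entropy term is -12.9 kcal/mol: each of the two products has translation and rotation of its own, where the one reactant had a single share; the rest of the correction, -3.1 kcal/mol, is zero-point energy and thermal enthalpy. Whatever the class, over 8,144 computed steps in which one molecule becomes two, the largest with 24 non-hydrogen atoms, -15.1 kcal/mol is the median correction, and from -17.1 kcal/mol to -13.3 kcal/mol lie four in five; for a similar step of a class not counted here: take 15.1 kcal/mol off its electronic reaction energy; margin 2.0 kcal/mol. The margin is too narrow for some kinds of splitting, though, which take off about 18 kcal/mol. For the 149 steps counted in this class alone the correction has a median of -16.5 kcal/mol and spans -17.0 kcal/mol to -15.8 kcal/mol in four cases of five; this step's own correction lies inside that range. To estimate the reaction energy in free energy of a further step of this class, take 16.5 kcal/mol off its electronic reaction energy and allow 0.7 kcal/mol, that range's farthest reach from its median; a margin here is on the correction alone, not on the reaction energy's own accuracy. For this step the coarser estimate is -15.0 kcal/mol, the computed value -15.9 kcal/mol: 0.9 kcal/mol away, inside the coarser rule's margin of 2.0 kcal/mol. The class's rule on this step: 0.1 kcal/mol less 16.5 kcal/mol gives -16.4 kcal/mol, 0.5 kcal/mol from the computed -15.9 kcal/mol, inside the class's margin of 0.7 kcal/mol; of the two the class's rule lands nearer.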